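`CC(=O)[C:9]#[N+:2][O-:3].COC[C:8](C(F)F)=[O:6]`

The ring in which the bonds change has five atoms, N2, O3, C8, O6 and C9, in the reaction `CC(=O)[C:9]#[N+:2][O-:3].COC[C:8](C(F)F)=[O:6]>>COC[C@:8]1(C(F)F)[O:3][N:2]=[C:9](C(C)=O)[O:6]1`. As drawn, from left to right, this step is a 1,3-dipolar cycloaddition of a nitrile oxide to a carbonyl group. Partner A is `CC(=O)[C:9]#[N+:2][O-:3]`, which bears N2, O3 and C9, and partner B is `COC[C:8](=[O:6])C(F)F`, which bears O6 and C8. The acetyl group stands on C9, and C8 bears a methoxymethyl group and a difluoromethyl group. In the drawing, two bonds form, C9-O6 and O3-C8. O6-C8 drops to a single bond, and C9-N2 passes from triple to double. As for the measures used below, the charges are IAO charges and the bond orders are of Wiberg's kind, in the IAO basis, at B3LYP-D3(BJ)/def2-SVP. Which of the two new bonds has come further at the saddle point, and where between reactant and product does that point lie?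

The optimised saddle point has C9-O6 at 1.96 Å and O3-C8 at 2.10 Å at the transition state. The path ends with C9-O6 measuring 1.37 Å at the product end of the path and O3-C8 measuring 1.44 Å. Bond orders give a second measure of progress. The bond order of C9-O6 at the transition state, 0.32, and that of O3-C8, 0.30, are about the same. At the transition state, O3-C8 and C9-O6 are about equally far along, and the two forming bonds have made 31% of their change in bond order on average at the transition state. The other ring bonds carry a bond order of 2.08 for C9-N2, a bond order of 1.53 for O6-C8 and a bond order of 1.36 for N2-O3. The transition state is early, and along the path the bonds change in one stage.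

How does charge sit on the two ends of C9-O6? The calculation assigns a charge of -0.03 e on C9 at the reactant end of the path and a charge of 0.12 e on C9 at the transition state. O6 carries a charge of -0.39 e on O6 at the reactant end of the path and a charge of -0.42 e on O6 at the transition state.

How high is the barrier? Unless something else is named, an energy here is an enthalpy at ωB97M-V/def2-TZVP on geometries from B3LYP-D3(BJ)/def2-SVP in the gas phase, and a barrier is counted from the separated molecules. The calculation gives a barrier in enthalpy above the separated molecules at ωB97M-V/def2-TZVP//B3LYP-D3(BJ)/def2-SVP in the gas phase that comes to 9.2 kcal/mol. What does it cost to bend each partner into shape, and what does the contact between them return? The electronic distortion energy of partner B at B3LYP-D3(BJ)/def2-SVP in the gas phase, 6.0 kcal/mol, is smaller than that of partner A, 24.7 kcal/mol. The 24.7 kcal/mol of electronic energy to distort partner A, the 6.0 kcal/mol of electronic energy to distort partner B and the electronic interaction energy of -24.7 kcal/mol between them add up to the barrier of 6.0 kcal/mol in electronic energy above the separated molecules at B3LYP-D3(BJ)/def2-SVP in the gas phase. Where does the step end? Its computed close is a reaction energy in enthalpy between the separate, relaxed molecules of the two sides at ωB97M-V/def2-TZVP//B3LYP-D3(BJ)/def2-SVP in the gas phase that comes to -41.3 kcal/mol.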